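Which bonds have to be made and broken in `C/[C:2](=[CH:7]/[C:6](C(F)(F)F)=[O:4])[O:9][C:1](=O)c1ccoc1>>C[C:2](/[CH:7]=[C:6](/C(F)(F)F)[O:4][C:1](=O)c1ccoc1)=[O:9]`? Read the labels: O4-C1 forms and O9-C1 breaks. As drawn, from left to right, this step is a 1,5-shift of an acyl group between the two oxygens of an enol ester of a 1,3-dicarbonyl compound.

Now take the reactant piece by piece. What is C1? It is the carbonyl carbon of the ester group: it carries its own carbonyl oxygen, a furan ring and, on the left, O9. What lies on the other side of O9? There you find C2, which also bears a methyl group and stands in a double bond to C7. C7 carries one hydrogen and a single bond to C6. C6 is a ketone carbon: it bears the trifluoromethyl group and is double-bonded to O4. Across the C7-C2 double bond, O9 and C6 stand on the same side, with the methyl group opposite C6. Trace the chain that links the two oxygens and you read O9, C2, C7, C6, O4.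

What else has to change along that chain? C7-C2 drops to a single bond and C6-C7 rises to a double bond. O4-C6 drops to a single bond and C2-O9 rises to a double bond.

What is new on the right? C2 is now a ketone carbon bearing the methyl group, and O4 now carries the acyl group. C6 holds O4 and the trifluoromethyl group on its new double bond to C7, and across that double bond O4 and C2 stand on the same side.

On geometries from B3LYP-D3(BJ)/def2-SVP throughout: electronic energies in the gas phase, with barriers from the reactant at its lowest located minimum. 16.9 kcal/mol at B3LYP-D3(BJ)/def2-SVP, 19.2 kcal/mol at ωB97M-V/def2-TZVP: this step's barrier moves by +2.3 kcal/mol between the two. Of its class 160 steps are computed alike: for them that move has a median of +1.8 kcal/mol, and eight of ten lie between +1.0 kcal/mol and +2.9 kcal/mol: this step lies inside that span. The barrier at B3LYP-D3(BJ)/def2-SVP with the class's median added came within 1.1 kcal/mol of the barrier at ωB97M-V/def2-TZVP in eight of ten or more of these steps: allow for as much on a next step of the class. For this step too the sum came within the allowance: 18.7 kcal/mol, 0.5 kcal/mol from its barrier at ωB97M-V/def2-TZVP.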